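Look at the board: `[c:2]1([O-:1])nc2ccccn2c1C(=O)C.Fc1ccc(cc1)[CH2:6][Br:9]>>c1(C(C)=O)n2c(cccc2)n[c:2]1[O:1][CH2:6]c1ccc(cc1)F.[Br-:9]`. What sits on the reacting atoms? O1 carries the formal negative charge and is bonded to C2, a ring carbon. Next to C2 stand a ring nitrogen and the ring carbon that bears the acetyl group. The substrate is a fused bicycle of a five-membered and a six-membered ring. In the fluorobenzyl bromide, C6 is a methylene carbon that holds Br9 and a benzene ring, and that ring carries fluorine para to C6.

The drawing shows a substitution of halide by an aryloxide.

Which bonds have to change? O1-C6 forms and C6-Br9 breaks, so both changes meet at C6, and the bromide ion is what comes away with the negative charge. That gives you three questions for the saddle point. How long are those two bonds there? What angle do O1, C6 and Br9 make? Which partner gives electrons?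

Begin with the bond that must go: the optimised structure shows a C6-Br9 separation of 1.98 Å at the reactant end of the path. The saddle point shows 2.05 Å for O1-C6 and 2.47 Å for C6-Br9 in the transition structure. For comparison, the new bond shows O1-C6 at 1.45 Å at the product end of the path. The three atoms make an angle O1-C6-Br9 of 167° at the saddle.

Note that the charges and the Wiberg bond orders were taken from GFN2-xTB. How far has each bond changed? You find an O1-C6 bond order of 0.28 at the saddle and a C6-Br9 bond order of 0.49. Stay with O1 and its other bond, which shows a C2-O1 bond order of 1.38.

Now to the electrons: in the calculation, the substrate has given up charge at the saddle point, and the fluorobenzyl bromide has taken up charge at the saddle point.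

How high does the barrier lie, then? Both geometries and energies rest on the neural network potential OrbMol v2. For the energy, counting starts at the partners' complex, with gas-phase electronic energy, unless said otherwise. This step comes out with a 15.7 kcal/mol barrier. The path started from one initial conformer. The potential imitates ωB97M-V with def2-TZVPD.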